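Which bonds have to be made and broken to get across `[cH:8]1[cH:3][cH:5][n:10][n:2][cH:1]1.CCS[CH:11]=[CH2:9]>>CCS[C@@H:11]1[C@@H:1]2[CH:8]=[CH:3][C@@H:5]([N:10]=[N:2]2)[CH2:9]1`?

The step drawn here, read from left to right, is a Diels-Alder reaction of an azine with an alkene.

Two bonds have to be made, C5-C9 and C1-C11, and none has to be broken outright. The azine is pyridazine, `[cH:8]1[cH:3][cH:5][n:10][n:2][cH:1]1`, a six-membered ring with two neighbouring nitrogen atoms. Label them N2 and N10: C1 is bonded to N2, C5 to N10, and C8 and C3 link C1 to C5 along the other edge of the ring. The alkene is ethyl vinyl sulfide, `[CH2:9]=[CH:11]SCC`. Its C11 carries one hydrogen and the ethylthio group, attached through sulfur, while C9 is the methylene end. In the product, `CCS[C@H:11]1[CH2:9][C@H:5]2[CH:3]=[CH:8][C@@H:1]1[N:2]=[N:10]2`, C1 and C5 are bridgeheads, each with one hydrogen, and three bridges of two atoms run between them: N2 and N10, C8 and C3, C11 and C9. C9-C11 drops to a single bond. N10-N2 rises to a double bond, and C8-C3 rises to a double bond. C5-N10, N2-C1, C3-C5 and C8-C1 each drop to a single bond. The ethylthio group stands on C11, which is bonded to the bridgehead C1, and C1 is bonded to N2.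

Only the level of the energy changes: the geometries are those of B3LYP-D3(BJ)/def2-SVP; all energies are electronic energies in the gas phase; each reaction energy is taken between the separate, relaxed molecules of the two sides. The reaction energy of this step is -7.8 kcal/mol at B3LYP-D3(BJ)/def2-SVP, -11.9 kcal/mol at ωB97M-V/def2-TZVP: a shift of -4.1 kcal/mol. Among the 586 steps counted for this class, the shift has its median at -3.8 kcal/mol; -5.1 kcal/mol to -2.7 kcal/mol holds eight of ten; this step is among those counted and lies inside that span. For a further step in this class, the reaction energy at ωB97M-V/def2-TZVP is estimated as the one at B3LYP-D3(BJ)/def2-SVP less 3.8 kcal/mol, usually to within 1.3 kcal/mol, that span's farthest reach from its median; such a margin covers the move from one level to the other and says nothing of the error left at the second. Applied to this step, the rule turns -7.8 kcal/mol into -11.6 kcal/mol (less 3.8 kcal/mol), where ωB97M-V/def2-TZVP gives -11.9 kcal/mol; 0.3 kcal/mol apart, inside the margin.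

How often such an estimate holds was counted on some computed cases of the class; for further cases it may hold less often.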